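`[Pd+:4]([c:6]1nn(-c2c(cc(N3C[C@H](CNC(=O)C)OC3=O)cc2)F)cn1)(<-[P:3](C(C)(C)C)(C(C)(C)C)C(C)(C)C)<-[OH:5][B-:1](O)(O)[c:2]1ccc(F)cc1`

Both sides of this step keep the same frame: the phosphine on palladium, the triazole carbon C6 on the metal, and the fluorinated phenyl ring carrying the oxazolidinone and its acetamide arm. The step reads `[Pd+:4]([c:6]1nn(-c2c(cc(N3C[C@H](CNC(=O)C)OC3=O)cc2)F)cn1)(<-[P:3](C(C)(C)C)(C(C)(C)C)C(C)(C)C)<-[OH:5][B-:1](O)(O)[c:2]1ccc(F)cc1>>[Pd:4](<-[P:3](C(C)(C)C)(C(C)(C)C)C(C)(C)C)(<-[OH:5][B:1](O)O)([c:2]1ccc(cc1)F)[c:6]1ncn(-c2ccc(N3C(=O)O[C@H](C3)CNC(=O)C)cc2F)n1`.

The step is an aryl transfer from boron to palladium (a transmetalation). P3 belongs to tri-tert-butylphosphine, and palladium also holds the triazole carbon C6 and the hydroxyl oxygen O5. B1 carries O5, further hydroxyl groups and the para-fluorophenyl ring through C2. Pd4-C2 forms and C2-B1 breaks. After the step, O5 still links B1 to palladium, and B1 holds only oxygen atoms. Both geometries and energies are those of the neural network potential OrbMol v2.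

The forecaster began at the metal, seeing a cationic palladium that held P3, C6 and O5 firmly, with the site opposite P3 already loosely taken by C2. The ring of Pd4, O5, B1 and C2 looked preorganised, and the tert-butyl groups seemed to press C2 toward that site, leaving the aryl group little reorganising to do. The anionic tetrahedral boron was judged to hold a long, polarised carbon bond, and although the para fluorine took a little from the aryl group's nucleophilicity, the cationic metal and its electron-poor triazolyl made a strong acceptor. The forecaster pictured B1 flattening toward a neutral trigonal boric acid that stayed attached through O5. The barrier was thought small, the main cost being only the stretch of C2-B1 while the contact to palladium tightened. The step looked clearly downhill, with charge separation removed and a strong metal-aryl bond replacing a weak borate-carbon bond, even with the aryl set opposite a strongly donating phosphine and O5 left as a weak dative ligand. An exothermic step pointed the forecaster to a fairly early saddle point, with the forming bond well advanced and the breaking bond moderately stretched.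

C2 already touches Pd4 at the start, though the drawing shows no bond between the two. Pd4-C2 passes from 2.33 Å through 2.15 Å in the transition structure to 2.02 Å, and in the first minimum C2-B1 is 1.66 Å, at the saddle point 1.99 Å. For the forming bond at the saddle point the forecast came to 2.22 Å, 0.07 Å too long. On the breaking bond at the saddle point the forecaster gave 1.90 Å, which is 0.09 Å too short. The sum of the three oxygen-boron-oxygen angles at B1 moves from 329° through 342° at the saddle to 360°. The potential mimics ωB97M-V/def2-TZVPD. At the saddle point the four atoms on Pd4 pair off, C2 across from P3 and O5 across from C6. The angle C2-Pd4-O5 reads 78° in the transition structure, against 69° in the first minimum and 82° in the second minimum. Pd4-P3 is 2.32 Å in the first minimum, 2.39 Å at the saddle and 2.49 Å in the second minimum, while Pd4-C6 is 1.94 Å in the first minimum, 1.95 Å at the transition state and 1.96 Å in the second minimum. Pd4-O5 runs from 2.14 Å in the first minimum to 2.17 Å at the saddle point.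

The scale is gas-phase electronic energy, from the starting minimum. The calculation shows a climb of 9.7 kcal/mol to the saddle point. The path was followed from a single starting conformer. The guess for the barrier, 9.0 kcal/mol, proved 0.7 kcal/mol too low. The end lies 5.4 kcal/mol below the start. The guess for end minus start, -16.0 kcal/mol, lay 10.6 kcal/mol too low. That leaves 15.1 kcal/mol for the reverse step. No further arrangement of the groups round palladium was computed.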